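On seeing `C=CO[C@H:1]([CH:8]=[CH2:12])[O:2][c:11]1[cH:9][cH:4][cH:5][cH:6][cH:10]1`, the forecaster thought of a six-atom array made of O2, C1, C8, C12, C9 and C11, rearranging in one cyclic movement. As drawn, O2-C1 breaks and C9-C12 forms, and the outcome is `C=CO/[CH:1]=[CH:8]\[CH2:12][C@H:9]1[C:11](=[O:2])[CH:10]=[CH:6][CH:5]=[CH:4]1`. In that structure C9 has become a saturated ring carbon that carries the new chain, the C8-C12 double bond has shifted to C1-C8, C11 bears a carbonyl oxygen, and the benzene ring of the starting ether has turned into a cyclohexadienone.

What would that cost? The forecaster reasoned that giving up the delocalized ring should push the barrier above that of a plain aliphatic rearrangement of the same kind. Against this it expected help from the second oxygen on C1, the vinyloxy group. The forecaster argued that this oxygen would steady positive character at C1 while the bond to O2 stretches, and that this should take something off the barrier again. Weighing the two, it guessed a barrier between these pulls.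

How would the two bonds look at the saddle point? The forecaster pictured the carbon-oxygen bond as clearly stretched, since the oxygen substituent on C1 was thought to ease its departure. For the new carbon-carbon bond it expected a long distance, because the ring carbon would have to pyramidalize against its delocalization. With breaking advanced, forming held back in its view and a product expected to lie above the reactant, the forecaster concluded that the transition state should be called central.

Now to the optimised saddle point, which has the chair shape. The forming bond comes first. The geometry there has C9-C12 measuring 2.26 Å at the transition state, and the same contact ends as C9-C12 measuring 1.58 Å at the product end of the path. The blind forecast of 2.30 Å for C9-C12 at the transition state was 0.04 Å too long, which counts as a hit.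

The breaking bond is the next question. It starts as O2-C1 measuring 1.41 Å at the reactant end of the path, and the saddle point shows O2-C1 measuring 2.26 Å at the transition state. For this distance, the forecast of 1.98 Å for O2-C1 was 0.28 Å too short.

How far has each bond come in electronic terms? A word on the measures used: bond orders are Wiberg bond orders in the IAO basis and charges are IAO charges, at B3LYP-D3(BJ)/def2-SVP. The analysis finds an O2-C1 bond order of 0.19 at the transition state and a C9-C12 bond order of 0.33. Counted as progress, O2-C1 stands at 80% of its change in bond order, while C9-C12 stands at 36% of its change in bond order. The allyl part of the array shows a C1-C8 bond order of 1.42 and a C8-C12 bond order of 1.45, and on the ring side there is a C11-O2 bond order of 1.46 beside a C9-C11 bond order of 1.17.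

What does the sequence along the path look like? Along the path O2-C1 changes before C9-C12, and along the path the bonds change in one stage. The calculation assigns a synchronicity of 0.63 at the transition state.

Where do the charges go? On the oxygen the analysis has O2 with a charge of -0.35 e at the reactant end of the path and then O2 with a charge of -0.50 e at the transition state. The acetal carbon appears as C1 with a charge of 0.26 e at the reactant end of the path and as C1 with a charge of 0.16 e at the transition state.

Where on the way from reactant to product does the saddle point stand? The two forming and breaking bonds have made 58% of their change in bond order on average. On the matter of position, the blind forecast that the transition state would be central holds: the transition state is central.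

The energies remain. Their convention is this: barriers are counted from the reactant at its lowest located minimum; unless something else is named they are given in electronic energy, in the gas phase, at ωB97M-V/def2-TZVP//B3LYP-D3(BJ)/def2-SVP. For the two ends of the step the computation yields a reaction energy of 12.1 kcal/mol in electronic energy between the separate, relaxed molecules of the two sides at ωB97M-V/def2-TZVP//B3LYP-D3(BJ)/def2-SVP in the gas phase. The climb to the chair saddle point comes out as a 37.5 kcal/mol barrier in electronic energy above the reactant at its lowest located minimum at ωB97M-V/def2-TZVP//B3LYP-D3(BJ)/def2-SVP in the gas phase. The blind forecast of 27.0 kcal/mol for the barrier in electronic energy above the reactant at its lowest located minimum at ωB97M-V/def2-TZVP//B3LYP-D3(BJ)/def2-SVP in the gas phase was 10.5 kcal/mol too low.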